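I start with what is drawn. The reactant is `C=C(C=O)/C=C(/N)O`, with labels `N/[C:9](O)=[CH:2]/[C:5]([CH:4]=O)=[CH2:8]`. C9 carries an amino group and a hydroxyl group. C9 is doubly bonded to C2. C2 is singly bonded to C5. C5 carries the formyl carbon C4 and a double bond to the methylene end C8. The product is `[CH2:8]=[C:5]=[CH:2][C@@:9](N)(O)[CH:4]=O`. There the formyl group sits on C9, beside the amino and hydroxyl groups.

Now the bonds. C9-C4 forms. C5-C4 breaks. C9-C2 drops to a single bond. C5-C2 rises to a double bond. C2, C5 and C8 end up as a cumulated chain. The atoms C4, C5, C2 and C9 make a ring of four at the transition state, and C8 lies outside it.

What would one expect from the drawing alone? The forecaster reasoned that the formyl group migrates in one continuous motion, and it reasoned that the carbonyl of the migrating group could bridge the two ends. That should keep the path to a single stage. The forecaster thought that the amino and hydroxyl groups let C9 carry positive charge. On that reasoning the old bond to C5 should loosen first, and the new bond to C9 should come only afterwards. The forecaster argued that the reactant should be a comfortable conjugated system and that the product should give this conjugation up. It reasoned that the step should therefore run upward in energy, so the transition state was expected to be late. The forecaster concluded that the barrier should be high, because one carbon-carbon bond would be largely gone before the new one pays back.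

Now I walk the path. I need conventions. For the energies: energies are given in electronic energy at B3LYP-D3(BJ)/def2-SVP in the gas phase, unless something else is named, and a barrier is counted from the minimum at the reactant end of the path. For the bonds: bond orders are Wiberg bond orders in the IAO basis.

I look at the formyl carbon and its two partners, C5 and C9. In the calculation, at 25% of the stretch of the path in which the bonds change the electronic energy at B3LYP-D3(BJ)/def2-SVP in the gas phase is 47.0 kcal/mol above the minimum at the reactant end of the path, with C9-C4 at 2.57 Å (bond order 0.04), C5-C4 at 1.51 Å (0.96).

Next I go to the region of the top and ask where C4 stands between its two partners. There, at 75% of that stretch the energy is 91.4 kcal/mol, with C9-C4 at 1.80 Å (bond order 0.55), C5-C4 at 1.92 Å (0.41).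

Where is the saddle point on this stretch? The transition state comes at 73% of the stretch of the path in which the bonds change. On its position: the blind forecast that the transition state would be late does not hold: judged by how far the bond changes have come, the transition state is central.

Which of the two bonds moves when? C5-C4 reaches half of its change at 70% of the stretch of the path in which the bonds change, and C9-C4 reaches half of its change at 72% of that stretch. As for the sequence, the blind forecast that C5-C4 would change before C9-C4 along the path does not hold: along the path C5-C4 and C9-C4 change together.

How many stages does the path have? The forecast that the path would run in one stage holds: the path has a single stage.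

Now the height. The climb comes out as a barrier of 92.1 kcal/mol in electronic energy above the minimum at the reactant end of the path at B3LYP-D3(BJ)/def2-SVP in the gas phase. The second level on the same geometry yields a barrier of 86.5 kcal/mol in electronic energy above the minimum at the reactant end of the path at ωB97M-V/def2-TZVP//B3LYP-D3(BJ)/def2-SVP in the gas phase. For the height, the blind forecast of 40.0 kcal/mol for the barrier in electronic energy above the minimum at the reactant end of the path at B3LYP-D3(BJ)/def2-SVP in the gas phase came out 52.1 kcal/mol too low.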